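Student: How high is the barrier for turning `CC1(C)N[C@H]1C#N` into `C[C@H]1CN=C=CN1`, and what does the transition state look like?

Tutor: Let me begin with a forecaster who saw only the structures and no number. The forecaster thought at once of a ring expansion joined to a hydrogen shift. It reasoned that cleaving the three-membered ring would be the event that triggers everything else, so that the ring bond should be largely broken at the transition state. The forecaster pictured the opened fragment as polarised, with negative character expected at the carbon bearing the cyano group and positive character expected at the carbon bearing the two methyl groups. The forecaster judged that this polarisation would help the opening. Against that, it reasoned that shifting a hydrogen from a methyl carbon to the neighbouring carbon should be costly. The forecaster thought the nitrile nitrogen would be a poor nucleophile, remote from the methyl carbon. The new bond to nitrogen was therefore expected to be only partly formed at the transition state. Coordinating all of these changes in one transition state should, the forecaster argued, give a large barrier. The forecaster assumed that the two sides would differ only modestly in energy, so that the transition state should be central.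

Now read the labelled reaction yourself: `C[C:2]1([CH3:7])N[C@H:4]1[C:1]#[N:6]>>C[C@@H:2]1N[CH:4]=[C:1]=[N:6][CH2:7]1`. C2-C4 breaks, and that is a bond of the three-membered ring. C7-H7 breaks and C2-H7 forms, which places the hydrogen of one methyl group on the neighbouring ring carbon. C7-N6 forms, and this closes the six-membered ring of the product. The reacting atoms form a ring of six atoms at the transition state.

The energies at B97-D3/def2-mSVP are electronic energies in the gas phase, each side as the set optimised it: the energies and the saddle point come from the data set of Grambow, Pattanaik and Green, which checked that the motion of the imaginary mode fits the bonds that change and reports no path followed down from the saddle point. Ours, at B3LYP-D3(BJ)/def2-SVP on the set's geometries, are the bond orders (Wiberg, IAO basis), the IAO charges and any energy named at that level.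

For the geometry, the calculation gives C2-H7 at 1.26 Å and C7-N6 at 2.60 Å and C7-H7 at 1.44 Å and C2-C4 at 2.20 Å at the transition state. For reference, the ring bond shows C2-C4 at 1.51 Å in the reactant, and the new bond to nitrogen shows C7-N6 at 1.49 Å in the product. The bond orders tell how far each bond has changed at the saddle point: C2-C4 stands at 79% of its change in bond order at the transition state, and C7-N6 stands at 17% of its change in bond order. For the two bonds to the hydrogen: C7-H7 stands at 60% of its change in bond order, and C2-H7 stands at 55% of its change in bond order. Over the set of four, on average the four forming and breaking bonds stand at 53% of their change in bond order. The saddle point also has a single imaginary frequency of 1186i cm-1.

Then the energies. The calculation gives an 81.1 kcal/mol barrier above the reactant. Between the two sides it gives a reaction energy that comes to 32.2 kcal/mol. At this level it puts the two sides further apart in energy than the forecaster assumed. For the back reaction it gives a 48.9 kcal/mol reverse barrier above the product.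

That leaves the verdicts, item by item. On the height: the blind forecast of 80.0 kcal/mol for the barrier lies 1.1 kcal/mol under the calculated value and counts as a hit. On the ring bond: the blind forecast of 2.20 Å for C2-C4 at the transition state is exactly the calculated value and counts as a hit. On the bond to nitrogen: the forecast of 2.00 Å for C7-N6 is 0.60 Å shorter than the calculated value. On the position of the transition state: the blind forecast that the transition state would be central holds: the transition state is central.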